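`C[SiH:6](C)[CH2:3]/[CH:4]=[CH:9]/c1cccnc1`

Silicon, labelled Si6, carries two methyl groups and one hydrogen, and its fourth bond goes to the methylene carbon C3. Next to C3 stands C4, an alkene carbon with one hydrogen. Its alkene partner is C9, which also has one hydrogen and bears a pyridine ring. The ring is joined to C9 through a ring carbon whose neighbouring ring carbon is attached to the ring nitrogen, so the nitrogen lies two ring bonds from the point of attachment. The reactant, `C[SiH](C)C/C=C/c1cccnc1`, carries these labels as `C[SiH:6](C)[CH2:3]/[CH:4]=[CH:9]/c1cccnc1`. Its three-carbon chain therefore has silicon at one end and the pyridine ring at the other.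

The reaction is drawn as `C[SiH:6](C)[CH2:3]/[CH:4]=[CH:9]/c1cccnc1>>C[SiH:6](C)[C@H:9](c1cccnc1)[CH:4]=[CH2:3]`, with one molecule turning into an isomer of itself. Silicon moves from one end of the three-carbon chain to the other: Si6-C9 forms and Si6-C3 breaks. In the same step, C3-C4 rises to a double bond and C4-C9 drops to a single bond.

The product is `C=C[C@@H](c1cccnc1)[SiH](C)C`, labelled `C[SiH:6](C)[C@H:9](c1cccnc1)[CH:4]=[CH2:3]`. The silicon atom keeps its two methyl groups and its hydrogen, and the pyridine ring stays on C9. C9 now bears four different groups: the dimethylsilyl group, the pyridine ring, the vinyl group and its own hydrogen. It is thus a stereocentre, which the reactant does not have, and the product is drawn as one enantiomer. C3 and C4 make up the vinyl group: C3 is its terminal methylene end with two hydrogens, and C4 is its inner carbon with one hydrogen, attached to C9.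

33 reactions that we have computed ourselves make up a card of this reaction's class: each, as drawn, a 1,3-silyl shift of an allylsilane, each with a path that joins its two ends; all of them start from an (E)- or (Z)-3-substituted allylsilane with three hydrogens on silicon, an (E)-3-substituted allyldimethylsilane, or an (E)-crotylsilane with two hydrogens and an aryl or tert-butyl group on silicon; the card was counted without this reaction, of which the same holds. Energies are electronic energies at ωB97M-V/def2-TZVP//B3LYP-D3(BJ)/def2-SVP in the gas phase; a barrier counts from the minimum at the reactant end of the path. From 45.4 kcal/mol to 49.9 kcal/mol run the middle eight tenths of the card's barriers; their median, 47.1 kcal/mol, is what the card estimates for this reaction. Tried on its own members, each left out in turn, the median of the others misses the calculated barrier by 1.8 kcal/mol on the mean; 76% of these estimates lie within two kcal/mol. Computed for this reaction itself, the barrier is 47.6 kcal/mol. This barrier lies inside the span in which eight of ten of the card's barriers lie. The estimate is 0.5 kcal/mol too low; this miss is smaller than the card's mean error, 1.8 kcal/mol. At the saddle point, for Si6-C9 eight of ten of the card's reactions have 2.29 Å to 2.40 Å; their median, the estimate, is 2.36 Å, and the calculation gives 2.40 Å, 0.04 Å from it; for Si6-C3 eight of ten of the card's reactions have 2.33 Å to 2.49 Å; their median, the estimate, is 2.37 Å, and the calculation gives 2.46 Å, 0.09 Å from it. As judged by how far its bonds have changed, the saddle point is central.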